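Start with what sits at the reacting atoms, read straight off the drawing: `C[CH:5]=[N+:4]=[N-:7].COC(=O)[C:8]1=[CH:6]C(=O)C=CC1=O>>COC(=O)[C@:8]12C(=O)C=CC(=O)[C@H:6]1[C@H:5](C)[N:4]=[N:7]2`. The step drawn here, read from left to right, is a 1,3-dipolar cycloaddition of a diazo compound to an alkene.

Two molecules stand on the left. In the diazo compound, C5 carries a methyl group and one hydrogen and is double-bonded to the central nitrogen N4, which is double-bonded to the terminal nitrogen N7. N4 bears the formal positive charge and N7 the formal negative one. The other molecule is a quinone: a six-membered carbon ring with two ring carbonyl groups and two ring double bonds. C6 and C8 are the two ends of one of those double bonds. C6 carries one hydrogen and has a ring carbonyl carbon as its neighbour. C8 carries the methyl ester group and no hydrogen, and its ring neighbour is the other ring carbonyl carbon.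

One molecule stands on the right, holding every atom of both. Two bonds are new: C5-C6 and N7-C8. C5-N4 drops to a single bond, and C6-C8 drops to a single bond. None of the bonds drawn on the left is gone outright. The formal charges are gone, and the two nitrogens are neutral and doubly bonded to each other. The new five-membered ring runs C5, C6, C8, N7, N4, and it shares C6-C8 with the six-membered ring. C8 now has four non-hydrogen neighbours: the ester carbon, a ring carbonyl carbon, C6 and N7. C5, C6 and C8 are all drawn as stereocentres in the product.

A reaction energy is the difference between the separate, relaxed molecules of the two sides; the energies are electronic, in the gas phase; one set of geometries, optimised at B3LYP-D3(BJ)/def2-SVP, serves both levels. This step's reaction energy is -29.3 kcal/mol at B3LYP-D3(BJ)/def2-SVP and -24.8 kcal/mol at B3LYP-D3(BJ)/def2-TZVP: the reaction energy shifts by +4.5 kcal/mol. Over 719 counted steps of this class, the median shift is +4.7 kcal/mol and eight of ten fall between +3.8 kcal/mol and +6.3 kcal/mol; this step, one of those counted, lies inside that span. Given a further step of the class, the reaction energy at B3LYP-D3(BJ)/def2-TZVP is estimated as the one at B3LYP-D3(BJ)/def2-SVP plus 4.7 kcal/mol, allowing 1.6 kcal/mol, that span's farthest reach from its median; the margin tells how well the one level can stand in for the other in this class, not how accurate either is. Worked on this step, -29.3 kcal/mol plus 4.7 kcal/mol makes -24.6 kcal/mol, against -24.8 kcal/mol at B3LYP-D3(BJ)/def2-TZVP; the difference, 0.2 kcal/mol, is inside the margin. This step's reaction energy is better taken from ωB97M-V/def2-TZVP, which on the same geometries gives -36.4 kcal/mol.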